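On the left of `CS[C:5](=[S:9])[O:2][CH2:7][CH2:6]C(F)(F)F>>CS[C:5]([SH:9])=[O:2].FC(F)(F)[CH:6]=[CH2:7]`, a trifluoromethyl group sits on C6, which also carries H6, and a methylsulfanyl group sits on C5. The step drawn here, read from left to right, is a Chugaev elimination. The reactant, `CS[C:5](=[S:9])[O:2][CH2:7][CH2:6]C(F)(F)F`, is a dithiocarbonate ester: C5 has a double bond to the thiocarbonyl sulfur S9 and a single bond to O2. O2 is bound to C7, a methylene carbon, and C7 is bound to C6, a second methylene carbon. The right side has two molecules. One is `CS[C:5](=[O:2])[SH:9]`, in which C5 is a carbonyl carbon with O2 as its oxygen, and S9 is now a thiol sulfur carrying the former H6. The other is `[CH2:7]=[CH:6]C(F)(F)F`, trifluoropropene, an alkene whose two double-bonded carbons are C6 and C7. H6-S9 is the new bond. H6-C6 breaks, and C7-O2 breaks as well. C6-C7 rises to a double bond, O2-C5 rises to a double bond, and C5-S9 drops to a single bond. At the transition state the reacting atoms form a ring of six atoms: S9, C5, O2, C7, C6 and H6. Geometries, harmonic frequencies and energies are all computed at B3LYP-D3(BJ)/def2-SVP in the gas phase; the two reaction energies told here are taken between the separate, relaxed molecules of the two sides, as the product side's energy less the reactant side's; throughout this class one molecule becomes two. For this step the calculation gives a reaction energy of 17.1 kcal/mol in electronic energy and of 11.9 kcal/mol with zero-point energy: its correction is -5.2 kcal/mol. Zero-point energy is what vibrations hold even at absolute zero; two molecules made from one have fewer vibrations together than the one had. Across all classes, over 8,144 computed steps in which one molecule becomes two (none larger than 24 non-hydrogen atoms), around a median of -3.8 kcal/mol, four in five of the corrections lie from -5.0 kcal/mol to -2.4 kcal/mol; a step of an unknown class can go by this: take 3.8 kcal/mol off its electronic reaction energy, give or take 1.4 kcal/mol. In this one class 152 steps are counted: median correction -5.0 kcal/mol, four fifths of them between -5.5 kcal/mol and -4.5 kcal/mol; the step told here stands inside that range. The class's rule gives a further step's reaction energy with zero-point energy as its electronic reaction energy less 5.0 kcal/mol, give or take 0.5 kcal/mol (how far that range reaches from its median); neither margin says how accurate a reaction energy is at this level: each measures the spread of the correction. On this step the coarser rule gives 13.3 kcal/mol against 11.9 kcal/mol computed: 1.4 kcal/mol apart, inside the coarser rule's margin of 1.4 kcal/mol. With the class's median instead, 17.1 kcal/mol less 5.0 kcal/mol makes 12.1 kcal/mol, 0.2 kcal/mol away from the computed 11.9 kcal/mol, inside the class's margin of 0.5 kcal/mol; of the two the class's rule lands nearer.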